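Picture what the forecaster had in front of it, and you will see how thin the material was. It had the two drawn molecules, the product, the bonds that change, and the question being asked. It had no energy, no optimised geometry and no orbital energy. You and I start from the same place.

Look at the structures with me: partner A is `[CH2:5]=[CH:6]/[CH:3]=[CH:2]/Cl`, which bears C2, C3, C5 and C6, and partner B is `C=CC(=O)[CH:1]=[CH2:4]`, which bears C1 and C4. The chlorine stands on C2, at one end of the four-carbon chain, and C5 is the plain methylene end. In the other molecule C1 carries the ketone group and C4 is again a methylene end. C5-C4 forms and C2-C1 forms, so a ring of six carbons closes. The product is `C=CC(=O)[C@H]1CCC=C[C@@H]1Cl`, with the chlorine and the acyl group on neighbouring ring carbons.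

What did the forecaster make of this? The forecaster reasoned that the conjugated ketone would help the alkene react, so the barrier should be like that of simple enone cycloadditions. It reasoned that the two new bonds should be unequal. The forecaster thought the contact between the two substituted carbons would be the poorer one electronically, and it expected that contact to stay long at the saddle point. The forecaster argued that the two methylene ends should have the best frontier overlap, so their bond should be the shorter of the pair. With both contacts still long, the forecaster concluded that the saddle point should come early on the way to the cyclohexene.

Now to the calculation, and geometry comes before energy. The reacting atoms form a ring of six atoms at the saddle point, in the exo arrangement, with the enone s-cis. How close are the methylene ends? The optimised structure has C5-C4 at 2.04 Å at the transition state. The forecast of 2.10 Å for C5-C4 was 0.06 Å too long, which counts as a hit. And the substituted ends? There the same structure shows C2-C1 at 2.57 Å. On this second distance, the forecast of 2.55 Å for C2-C1 was 0.02 Å too short, which counts as a hit.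

Lengths tell you where the atoms are, and bond orders tell you what has happened between them. A word on terms: by bond order is meant the Wiberg bond order in the IAO basis, by charge the IAO charge, at B3LYP-D3(BJ)/def2-SVP. In those terms, C5-C4 stands at 47% of its change in bond order at the transition state, while C2-C1 stands at 22% of its change in bond order. Taking the pair as one, on average the two forming bonds stand at 34% of their change in bond order. That brings you to the place of the saddle point on the path: the blind forecast that the transition state would be early holds: the transition state is early.

In which direction does charge move between the two molecules? Start with the orbitals: the gap from the HOMO of partner A to the LUMO of partner B at B3LYP-D3(BJ)/def2-SVP, 4.2 eV, is smaller than the gap from the HOMO of partner B to the LUMO of partner A at B3LYP-D3(BJ)/def2-SVP, 5.8 eV. At the saddle point itself, partner A has given up 0.11 e of charge at the transition state.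

Only now do we need an energy, so fix the convention. For everything that comes next, the level is ωB97M-V/def2-TZVP//B3LYP-D3(BJ)/def2-SVP in the gas phase and the energies are given in electronic energy, unless something else is named; a barrier is counted from the separated molecules. How much is set free once the ring is closed? The computed answer is a reaction energy in electronic energy between the separate, relaxed molecules of the two sides at ωB97M-V/def2-TZVP//B3LYP-D3(BJ)/def2-SVP in the gas phase that comes to -46.9 kcal/mol. And how high is the climb? That depends on the functional you ask: keeping the structures of the saddle point and of the minima on both sides as B3LYP-D3(BJ)/def2-SVP gave them, the barrier in electronic energy above the separated molecules in the gas phase is 7.1 kcal/mol at B3LYP-D3(BJ)/def2-SVP, 17.4 kcal/mol at B3LYP/6-31G(d), 8.1 kcal/mol at PBE0-D3(BJ)/def2-TZVP, 13.8 kcal/mol at ωB97X-D/6-311+G(d,p) and 14.9 kcal/mol at ωB97M-V/def2-TZVP. As for the height of the climb, the blind forecast of 17.5 kcal/mol for the barrier in electronic energy above the separated molecules at ωB97M-V/def2-TZVP//B3LYP-D3(BJ)/def2-SVP in the gas phase was 2.6 kcal/mol too high.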